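`c1ccc([C:3]2=[CH:1][C@@H:5]3O[C@H:7]2[CH:2]=[CH:8]3)nc1>>[CH:8]#[CH:2].c1ccc(-[c:3]2[cH:7]o[cH:5][cH:1]2)nc1`

`c1coc([C:3]2=[CH:1][C@H:5]3O[C@@H:7]2[CH:2]=[CH:8]3)c1>>[CH:8]#[CH:2].c1coc(-[c:3]2[cH:7]o[cH:5][cH:1]2)c1`

Read from left to right, both reactions drawn here are of one class: each is a retro-Diels-Alder loss of an alkyne from a 7-oxanorbornadiene to a furan.

One change between the two structures: the group on C3, a pyridine ring in the 2-pyridyl member and a furan ring in the 2-furyl member. Each group is joined to C3 through the ring carbon next to its heteroatom: nitrogen in the 2-pyridyl member, oxygen in the 2-furyl member. The rest of the drawing is shared. Each reactant is a bicycle: a six-carbon ring, C1, C3, C7, C2, C8, C5, with one oxygen bridging the bridgeheads C5 and C7. Its two double bonds are C3-C1 and C8-C2. Two bonds break, C7-C2 and C5-C8, and no new bond forms between separate atoms. C3-C1 drops to a single bond, while C7-C3 and C1-C5 each rise to a double bond. C8 and C2 leave as acetylene, with C8-C2 as its triple bond. The oxygen stays on C5 and C7, and with C1 and C3 these atoms make up the five-membered ring of the furan product. C3 is an end of neither breaking bond; it is bonded directly to C7, which is an end of C7-C2. The group stays on C3 throughout, giving a furan substituted at C3 by a 2-pyridyl or a 2-furyl group.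

The two barriers have one kind of zero: the reactant at its lowest located minimum; one set of geometries, from B3LYP-D3(BJ)/def2-SVP, serves both levels; a gap is called only where it is larger than 1.0 kcal/mol; all barriers here are electronic energies in the gas phase. At B3LYP/def2-SVP, the 2-pyridyl member has a barrier of 37.0 kcal/mol and the 2-furyl member one of 38.0 kcal/mol; the gap, 1.0 kcal/mol, is too close to call. At B3LYP-D3(BJ)/def2-SVP the calculation gives 36.6 kcal/mol for the 2-pyridyl member and 37.9 kcal/mol for the 2-furyl member: the 2-pyridyl member has the lower one, by 1.3 kcal/mol. With the change of level the 2-pyridyl member's barrier moves by -0.4 kcal/mol and the 2-furyl member's by -0.1 kcal/mol; the gap between the two, counted as the 2-furyl member's barrier less the 2-pyridyl member's, changes from +1.0 kcal/mol to +1.3 kcal/mol, by 0.3 kcal/mol. For the 202 pairs counted in this class, which 157 reactions make up, a gap moves by 0.2 kcal/mol in the median where a barrier moves by 0.4 kcal/mol (sizes alone), and by 0.4 kcal/mol or less in eight pairs of ten; 92 of the pairs have a gap that is called at B3LYP/def2-SVP: at B3LYP-D3(BJ)/def2-SVP the order is kept in 88 of these, turned round in none and too close to call in 4; the count holds this pair too. Turning to a further pair of the class, carry the gap over from B3LYP/def2-SVP to B3LYP-D3(BJ)/def2-SVP unchanged and allow 0.4 kcal/mol, which covers eight cases of ten; a single barrier is another matter: its median move, 0.4 kcal/mol, is at least twice the gap's, 0.2 kcal/mol; none of these numbers says how accurate either level is. The gap of this pair moves by 0.3 kcal/mol, which lies within the 0.4 kcal/mol of eight in ten; too close to call at B3LYP/def2-SVP, the pair's order is called at B3LYP-D3(BJ)/def2-SVP: the 2-pyridyl member has the lower barrier.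

How often such an estimate holds was counted on some computed cases of the class; for further cases it may hold less often.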